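`C[C:9]([CH3:4])=[C:7](C)[N-:10][N+:5]#[C:6]c1cccc(F)c1`

Two bonds to deal with: H4-C6 has to form and H4-C4 has to break, in the reaction as drawn: `C[C:9]([CH3:4])=[C:7](C)[N-:10][N+:5]#[C:6]c1cccc(F)c1>>C[C:9](=[CH2:4])/[C:7](C)=[N:10]\[N:5]=[CH:6]\c1cccc(F)c1`. As drawn, from left to right, this step is a [1,6] shift of hydrogen from a methyl group, cis to the dipole on the far carbon of the vinyl group, to the nitrile carbon of an N-vinyl nitrile imine, giving an azine. This shift is one of two rival steps of this nitrile imine, and this calculation does not show it to beat the other, ring closure to a 4H-pyrazole.

Reactant side to begin with. The molecule is a nitrile imine, neutral overall, with two formal charges: plus on N5 and minus on N10. C6 is the nitrile carbon; it is drawn triple to N5 and carries one fluorophenyl ring, with the fluorine meta to C6. N10 is joined to N5 on one side and to C7 on the other. C7 carries a methyl group and is drawn double to C9, and C9 carries two methyl groups. One of those two is C4, the methyl group that holds H4. Along the chain the reacting atoms run C4, C9, C7, N10, N5, C6. C4 holds three hydrogens, H4 among them, and C6 holds none.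

Product side. The molecule is an azine, an isomer of the reactant, and it has no formal charges. H4 passes from C4 to C6, and C6 now holds the former H4 beside the fluorophenyl ring. N5-C6 is drawn double on this side. C7-N10 rises to a double bond. C9-C7 drops to a single bond. C4-C9 rises to a double bond, which makes C4 a methylene end with two hydrogens. C9 carries the remaining methyl group.

Each reaction energy is taken between the reactant and the product, each at its lowest located minimum; both levels are run on one set of geometries, from B3LYP-D3(BJ)/def2-SVP; all energies are electronic energies in the gas phase. This step's reaction energy reads -21.6 kcal/mol at B3LYP-D3(BJ)/def2-SVP and -23.3 kcal/mol at B3LYP-D3(BJ)/def2-TZVP; that is a shift of -1.7 kcal/mol. For this class (99 counted steps), the median shift is -1.4 kcal/mol, with eight of ten between -1.9 kcal/mol and -0.7 kcal/mol; this step, one of those counted, lies inside that span. As to a further step of the class, the reaction energy at B3LYP-D3(BJ)/def2-TZVP is estimated as the one at B3LYP-D3(BJ)/def2-SVP less 1.4 kcal/mol, usually to within 0.7 kcal/mol (how far that span reaches from its median); that margin is on the change of level alone. Applied to this step, the rule turns -21.6 kcal/mol into -23.0 kcal/mol (less 1.4 kcal/mol), where B3LYP-D3(BJ)/def2-TZVP gives -23.3 kcal/mol, 0.3 kcal/mol away, inside the margin; the rule aside, 1.7 kcal/mol separates the value at B3LYP-D3(BJ)/def2-SVP from the value at B3LYP-D3(BJ)/def2-TZVP.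

How often such an estimate holds was counted on some computed cases of the class; for further cases it may hold less often.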